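`Fc1cc(F)cc([C:6]([CH:1]=[C:3]=[O:5])=[O:2])c1.C[C:9]#[C:7]C`

What does exchanging the 3,5-difluorophenyl group on C6 for the dimethoxymethyl group do to the barrier and the transition state of the ring closure with `C[C:9]#[C:7]C`?

In `[O:5]=[C:3]=[CH:1][C:6](=[O:2])c1cc(F)cc(F)c1` and `COC(OC)[C:6](=[O:2])[CH:1]=[C:3]=[O:5]` a chain of four atoms runs from the carbonyl oxygen O2 through C6 and C1 to the ketene carbon C3, which carries O5. The alkyne carbons C7 and C9 each carry a methyl group in both reactions. Two bonds form, O2-C9 and C3-C7. The product `C[c:9]1[o:2][c:6](-c2cc(F)cc(F)c2)[cH:1][c:3](=[O:5])[c:7]1C` has a six-membered ring with one oxygen in it. The group that varies stands on C6, an atom that forms neither new bond. C6 is directly bonded to O2, one end of the chain, and lies two bonds away from C3, the other end.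

From these structures the forecaster reasoned that the 3,5-difluorophenyl group would pull electron density out of the chain by conjugation with the C6 carbonyl and through its two fluorines, and that this would ease the approach of the alkyne. The saturated dimethoxymethyl group should withdraw only weakly through the sigma framework and should offer no such conjugation. Its two methoxy arms would also stand beside O2 during its reach toward C9. The forecaster expected the 3,5-difluorophenyl member to have the lower barrier. It also expected a small gap, since the reaction should be concerted and the effect would arrive through a carbonyl rather than directly at the bond-forming atoms.

The level is ωB97M-V/def2-TZVP//B3LYP-D3(BJ)/def2-SVP in the gas phase and the energies are given in electronic energy, unless something else is named; a barrier is counted from the complex of the two partners. On the order of the two members, the blind forecast that the 3,5-difluorophenyl member would have the lower barrier holds: the barrier in electronic energy above the complex of the two partners at ωB97M-V/def2-TZVP//B3LYP-D3(BJ)/def2-SVP in the gas phase for the 3,5-difluorophenyl member, 25.4 kcal/mol, is lower than that for the dimethoxymethyl member, 27.5 kcal/mol. The blind forecast of 1.5 kcal/mol for the gap by which the 3,5-difluorophenyl member would lie below the other, both barriers taken in electronic energy above the complex of the two partners at ωB97M-V/def2-TZVP//B3LYP-D3(BJ)/def2-SVP in the gas phase, came out 0.6 kcal/mol too small, which counts as a hit. Set side by side in the calculation, the barrier in electronic energy above the complex of the two partners at ωB97M-V/def2-TZVP//B3LYP-D3(BJ)/def2-SVP in the gas phase of the dimethoxymethyl member lies 2.1 kcal/mol above that of the 3,5-difluorophenyl member.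

Now the two transition states. The bond orders are of Wiberg's kind, in the IAO basis and the charges are IAO charges, at B3LYP-D3(BJ)/def2-SVP. The group on C6 stands next to O2. The bond to look at then is O2-C9. In the optimised structures, O2-C9 at the transition state of the dimethoxymethyl member, 2.35 Å, is shorter than that bond at the transition state of the 3,5-difluorophenyl member, 2.40 Å. At the ketene end of the chain, C3-C7 at the transition state of the 3,5-difluorophenyl member, 1.87 Å, is shorter than that bond at the transition state of the dimethoxymethyl member, 1.94 Å. Within the individual members, at the transition state of the 3,5-difluorophenyl member, C3-C7 is further along than O2-C9, and at the transition state of the dimethoxymethyl member, C3-C7 is further along than O2-C9. Along the path, the transition state is early in both members. On the reacting atoms, the two members are about the same in the charge on O2, the charge on C3, the charge on C9 and the charge on C7, all at the transition state. At the product end, the reaction energy in electronic energy between the minima at the two ends of the path at ωB97M-V/def2-TZVP//B3LYP-D3(BJ)/def2-SVP in the gas phase for the 3,5-difluorophenyl member, -50.3 kcal/mol, and that for the dimethoxymethyl member, -50.1 kcal/mol, are about the same.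

Does the C3-C7 distance at the transition state go along with the barrier here?

In this pair the lower barrier in electronic energy above the complex of the two partners at ωB97M-V/def2-TZVP//B3LYP-D3(BJ)/def2-SVP in the gas phase goes with the shorter C3-C7 distance at the transition state.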